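The bonds to break in `FC(F)C[C@:2]1([Cl:9])[N:8]=[N:6]1>>FC(F)C[C:2][Cl:9].[N:8]#[N:6]` are C2-N8 and C2-N6, and no new bond joins atoms that stood apart. The step drawn here, read from left to right, is a loss of dinitrogen from a diazirine to a carbene. On the left stands one molecule, built on a three-membered ring of C2, N8 and N6, with a double bond between the two nitrogens. C2 is the ring carbon, and outside the ring it carries two substituents: the chlorine Cl9 and a two-carbon chain, a methylene group attached to C2 that ends in a carbon bearing two fluorines and one hydrogen. On the right stand two molecules. The organic one is an open chain with no ring, in which C2 has two neighbours, Cl9 and that methylene group, and bears no hydrogen. The other is dinitrogen, with N8 and N6 joined by a triple bond. The two levels differ in how the energy is computed, not in the structures: the geometries are those of B3LYP-D3(BJ)/def2-SVP; by reaction energy is meant the difference between the separate, relaxed molecules of the two sides; the energies are electronic, in the gas phase. The reaction energy of this step is 13.0 kcal/mol at B3LYP/def2-SVP, 16.0 kcal/mol at B3LYP-D3(BJ)/def2-SVP: the reaction energy shifts by +3.0 kcal/mol. In this class, with 107 steps counted, the shift has a median of +3.3 kcal/mol, eight of ten from +2.5 kcal/mol to +4.5 kcal/mol; this step is among those counted and lies inside that span. With a further step of this class in hand, the reaction energy at B3LYP-D3(BJ)/def2-SVP is estimated as the one at B3LYP/def2-SVP plus 3.3 kcal/mol, usually to within 1.2 kcal/mol (how far that span reaches from its median); the margin is on the shift between the two levels alone, not on how accurate either level is. Worked on this step, 13.0 kcal/mol plus 3.3 kcal/mol makes 16.3 kcal/mol; the value computed at B3LYP-D3(BJ)/def2-SVP is 16.0 kcal/mol, a gap of 0.3 kcal/mol, inside the margin.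

How often such an estimate holds was counted on some computed cases of the class; for further cases it may hold less often.

B3LYP-D3(BJ)/def2-SVP puts this step's reaction energy too high: on the same geometries ωB97M-V/def2-TZVP gives +9.5 kcal/mol.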